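In `CCC[C:9]1=[CH:6][C@H:8](C)[N:3]=[N:1][CH2:2]1>>CCC[C:9](/[CH:6]=[CH:8]/C)=[CH2:2].[N:3]#[N:1]` two bonds have to break, C8-N3 and C2-N1, while C8-C6 and C9-C2 each rise to a double bond. As drawn, from left to right, this step is a retro-Diels-Alder loss of dinitrogen from a 3,6-dihydropyridazine to a diene. The reactant, `CCC[C:9]1=[CH:6][C@H:8](C)[N:3]=[N:1][CH2:2]1`, is a six-membered ring of four carbons and two nitrogens, with one carbon-carbon double bond and one nitrogen-nitrogen double bond. In that ring C9 carries the propyl chain and is joined by its double bond to C6, which bears a single hydrogen. C8 is a stereocentre: it carries a methyl group and a hydrogen, and it is bonded to C6 and to N3. C2 is a methylene group between C9 and N1. N1 and N3 carry no hydrogens. The product side has two molecules. One is the open-chain diene `[CH2:2]=[C:9](/[CH:6]=[CH:8]/C)CCC`, with the carbon sequence C2, C9, C6, C8. C2 is now a methylene end, and C6-C9 drops to a single bond between the two double bonds. C9 and the methyl group are drawn trans across C8-C6, and C8 is a stereocentre no longer. The other molecule, `[N:3]#[N:1]`, is dinitrogen: N1-N3 rises to a triple bond. The geometries come from B3LYP-D3(BJ)/def2-SVP and stay the same at both levels; reaction energies are differences between the separate, relaxed molecules of the two sides; the energies are electronic, in the gas phase. For this step the calculation gives a reaction energy of -36.6 kcal/mol at M06-2X/def2-TZVP and of -35.2 kcal/mol at ωB97M-V/def2-TZVP, a shift of +1.4 kcal/mol. Over 345 counted steps of this class, the median shift is +1.1 kcal/mol, with eight of ten between +0.6 kcal/mol and +1.8 kcal/mol; this step is among those counted and lies inside that span. For a further step of this class, add 1.1 kcal/mol to the value at M06-2X/def2-TZVP, and the result estimates its reaction energy at ωB97M-V/def2-TZVP; the margin is 0.7 kcal/mol, that span's farthest reach from its median; what the margin covers is the shift's spread among the counted steps, not the error of either level. Worked on this step, -36.6 kcal/mol plus 1.1 kcal/mol makes -35.5 kcal/mol; at ωB97M-V/def2-TZVP the calculation gives -35.2 kcal/mol, a gap of 0.3 kcal/mol, inside the margin.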